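`C[C:1]#[N+:7][CH2-:2].Fc1ccc([C:5]#[CH:8])cc1>>C[C:1]1=[N:7][CH2:2][CH:8]=[C:5]1c1ccc(F)cc1`

`C[C:1]#[N+:7][CH2-:2].CC(C)(C)[C:5]#[CH:8]>>CC(C)(C)[C:5]1=[CH:8][CH2:2][N:7]=[C:1]1C`

The two reactions shown share their class: either one, taken from left to right as drawn, is a 1,3-dipolar cycloaddition of a nitrile ylide to an alkyne.

Single change between the two structures: the group on C5, a 4-fluorophenyl group in the 4-fluorophenyl member, a tert-butyl group in the tert-butyl member. Left-hand side, both members: two molecules. One is the nitrile ylide, with methyl-bearing C1 triple-bonded to N7 and N7 bonded to the methylene end C2, formal plus on N7, formal minus on C2. The other is a terminal alkyne, C5 triple-bonded to C8. Right-hand side, both members: one neutral molecule with a five-membered ring. New on the right are C1-C5 and C2-C8, which close the ring; its atoms run C1, N7, C2, C8, C5. Nothing breaks outright, and the formal charges are gone. C5-C8 is drawn triple on the left and double on the right; the link from C1 to N7 is drawn the same way. Note for later: the varied group is bonded directly to C5 on each side, an atom whose bonds change. C5 is an alkyne carbon on the left and a ring carbon on the right, bonded to C1 and double-bonded to C8. The fluorine stands on the para carbon of the benzene ring, away from the reacting atoms.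

Both reaction energies are defined alike: the difference between the separate, relaxed molecules of the two sides, with the left-hand side subtracted; only the medium changes; the reaction energies stay electronic and at B3LYP-D3(BJ)/def2-SVP; two reaction energies within 1.0 kcal/mol of each other are too close to call; otherwise the more negative one is named as the lower; structures are not part of the comparison: reactants and products are the gas-phase ones in both media.

The 4-fluorophenyl member has a reaction energy of -92.0 kcal/mol in the gas phase, the tert-butyl member one of -91.0 kcal/mol; the two differ by 1.0 kcal/mol: too close to call.

In a conductor-like polarizable continuum model of toluene the 4-fluorophenyl member shows a reaction energy of -91.6 kcal/mol, the tert-butyl member one of -90.4 kcal/mol; the 4-fluorophenyl member's reaction energy is the lower of the two, by 1.2 kcal/mol.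

The tert-butyl member's reaction energy less the 4-fluorophenyl member's equals the energy of an exchange on paper, in which the tert-butyl member's reaction runs forwards and the 4-fluorophenyl member's backwards.

On going from the gas phase to the conductor-like model of toluene the reaction energy of the 4-fluorophenyl member shifts by +0.4 kcal/mol, the one of the tert-butyl member by +0.6 kcal/mol; with its sign, the difference is +1.0 kcal/mol before and +1.2 kcal/mol after the change, 0.2 kcal/mol apart.

For this class the count runs over 330 pairs, which draw on 305 reactions: one reaction energy shifts by 0.6 kcal/mol and a pair's difference by 0.2 kcal/mol (median sizes); in eight pairs out of ten the difference changes by 0.3 kcal/mol at most; a lower member can be named in the gas phase in 193 pairs: in the conductor-like model of toluene the same member is lower in 183, the other in none, and the call is too close in 10; the pairs counted for the class include this pair.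

If a further pair from the class is to be judged, the difference in the gas phase serves as the estimate in the conductor-like model of toluene, to within 0.3 kcal/mol eight times out of ten; of the 193 ranked pairs the ranking survives in 183; a difference changes by 0.2 kcal/mol in the median, a reaction energy on its own shifts by 0.6 kcal/mol: at least twice as much; agreement between the two settings is counted; the accuracy of the continuum model is a separate matter.

This pair: a change of 0.2 kcal/mol in the difference, within the 0.3 kcal/mol that covers eight pairs in ten; no ranking can be given in the gas phase; in the conductor-like model of toluene the 4-fluorophenyl member is the lower.

How often such an estimate holds was counted on some computed cases of the class; for further cases it may hold less often.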